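The structures as drawn, `Oc1c2c(c(Cc3cc4OCCOc4cc3)cc1[C@@H:8]1[C@@H:9]([O:1][C:4](=[O:2])C)[C@H]([C@H](F)[C@@H](CO)O1)O)OCC2>>C[C:4](=[O:1])[OH:2].O1CCc2c1c(cc([C:8]1=[CH:9][C@H]([C@@H]([C@H](O1)CO)F)O)c2O)Cc1ccc2OCCOc2c1`, put an acetate on the ring carbon C9: O1 links C9 to the acyl carbon C4, and C4 also carries the carbonyl oxygen O2 and a methyl group. One neighbour of C9 is a ring carbon bearing a hydroxyl group. The other neighbour, C8, bears H8, an aryl ring and the ring oxygen. In kind, the step is a loss of acetic acid from an acetate. O2-H8 forms, while O1-C9 and C8-H8 break. C4-O2 becomes a single bond, C4-O1 turns into a double bond, and C9-C8 rises to a double bond inside the ring.

The forecaster pictured O2 reaching across to take H8 from C8. It reasoned that cleavage of O1-C9 would be advanced. The forecaster thought that C9 would carry some cationic character and that the acetate portion would carry negative charge. It argued that this charge should pull off the proton. The forecaster judged that a secondary C9 should help. It expected the ring oxygen at C8 and the neighbouring hydroxyl group to disfavour positive charge at C9. Conjugation of the developing double bond with the aryl ring and the ring oxygen should partly offset that penalty. The forecaster also expected a cost for twisting the ring toward an eclipsed arrangement of the carbon-hydrogen bond and the ester group. It pictured O1-C9 as strongly stretched. It expected O2-H8 to be longer than a normal hydroxyl bond and close to a shared proton.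

The two sides of the step supply the scale for the lengths, with O1-C9 of length 1.44 Å at the start of the path, C8-H8 measuring 1.09 Å at the path's start and O2-H8 measuring 0.97 Å at the path's end. And the geometry of the transition state? The calculation finds 1.19 Å for O2-H8 and 1.86 Å for O1-C9 and 1.43 Å for C8-H8 at the saddle point. The guess of 1.27 Å for O2-H8 turned out 0.08 Å too long. The guess of 2.10 Å for O1-C9 was 0.24 Å too long.

Lengths of different bonds are hard to compare directly, and a second measure is available. Throughout, the bond orders are Wiberg values, taken from GFN2-xTB. The three bonds drawn as forming or breaking carry O2-H8 with a bond order of 0.48 in the transition state, O1-C9 with a bond order of 0.43 and C8-H8 with a bond order of 0.34. The three bonds whose drawn order changes show C4-O2 with a bond order of 1.40, C4-O1 with a bond order of 1.46 and C9-C8 with a bond order of 1.27.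

What remains is the height of the step. The origin of energies and geometries is OrbMol v2, which is a neural network potential. The potential imitates ωB97M-V with def2-TZVPD. A small network taught on like steps at the potential's target DFT level adjusted the electronic energies and left the geometries unchanged. For that height, barriers count from the minimum on the reactant side, as gas-phase free energy (low modes after Grimme, at 298 K and 1 atm). This step has a barrier of 46.8 kcal/mol. The blind guess of 44.0 kcal/mol for the barrier came out 2.8 kcal/mol too low. Over the whole step the computation yields a reaction energy that comes to -4.7 kcal/mol, from the first minimum to the last, the products lying together as one complex. One initial conformer lies behind the barrier. A hydrogen bond that is not drawn joins a hydroxyl hydrogen to O2 at the start and at the end. The thermal terms come from the uncorrected potential.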